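A: The forecaster had the drawn structures, the list of bonds that change, the level and the medium. It had no energy, no length and no bond order from the calculation. The reactant is `[H]/N=C1/C[O:1][C@H:6]([CH3:2])[O:7]1`, a five-membered ring in which C6 sits between O1 and O7 and carries a hydrogen, H6, and a methyl group, C2.

B: And the products?

A: Methane, `[CH4:2]`, and the ring `[H]/N=C1/C[O+:1]=[C-:6][O:7]1`, in which C6 keeps only its two oxygen neighbours. C2-C6 breaks, C6-H6 breaks, and C2-H6 forms. The reacting atoms C2, C6 and H6 make a ring of three atoms at the transition state.

B: What did the forecaster make of that?

A: The forecaster reasoned that two strong bonds at C6 are given up while the new bond to hydrogen is only partly made. It expected the help from the two oxygen atoms to arrive late. It therefore expected a very demanding barrier.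

B: And the look of the saddle point?

A: The forecaster judged the reaction to be strongly uphill, so it expected a transition state that resembles the products. The bond from C6 to the methyl carbon should then be stretched beyond the midpoint of its breaking. The forecaster thought that the new bond from the methyl carbon to the hydrogen would already be close to its final length.

B: Then the geometry. Where do the three bonds stand?

A: The calculation gives lengths of 1.59 Å for C2-H6 and 1.14 Å for C6-H6 and 2.25 Å for C2-C6 at the transition state. For reference, the starting ring has C2-C6 measuring 1.52 Å at the reactant end of the path and C6-H6 measuring 1.10 Å.

B: So H6 still sits close to C6?

A: C6-H6 at the transition state, 1.14 Å, is shorter than C2-H6, 1.59 Å.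

B: Lengths are one gauge. What do the bond orders say?

A: A word on terms: by bond order is meant the Wiberg bond order in the IAO basis, by charge the IAO charge, at B3LYP-D3(BJ)/def2-SVP. The calculation finds that C2-C6 has made 39% of its change in bond order at the transition state, and that C6-H6 has made 21% of its change in bond order. By bond order, the guess that C2-C6 would be beyond the midpoint of its breaking does not hold. For the new bond, C2-H6 has made 19% of its change in bond order. That bond is less formed, and further from its final length, than the forecaster expected.

B: And overall?

A: By the calculation, on average the three forming and breaking bonds stand at 26% of their change in bond order. It also finds that the path runs in one stage, with a synchronicity of 0.76 at the transition state.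

B: Do the oxygen atoms already take part?

A: The calculation shows C6-O1 with a bond order of 1.13 at the transition state and C6-O7 with a bond order of 1.05.

B: Which motion carries the molecule over the top?

A: The saddle point has a single imaginary frequency of 1243i cm-1. In the calculation, of the stretching of the three forming and breaking bonds in the imaginary mode, C2-H6 makes up 89%.

B: Where does the charge go?

A: The methyl carbon has a charge of -0.41 e on C2 at the reactant end of the path and a charge of -0.54 e on C2 at the transition state. The calculation puts a charge of 0.22 e on H6 and a charge of 0.17 e on C6.

B: Now the height of the barrier. On what footing?

A: From here on, energies are given in electronic energy at ωB97M-V/def2-TZVP//B3LYP-D3(BJ)/def2-SVP in the gas phase, unless something else is named, and a barrier is counted from the minimum at the reactant end of the path. The calculation finds that on this one geometry the barrier in electronic energy above the minimum at the reactant end of the path in the gas phase comes to 82.9 kcal/mol at B3LYP-D3(BJ)/def2-SVP, 88.8 kcal/mol at M06-2X/def2-TZVP and 88.3 kcal/mol at ωB97M-V/def2-TZVP.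

B: And the far side of the path?

A: There the calculation gives a reaction energy of 41.3 kcal/mol in electronic energy between the minima at the two ends of the path at ωB97M-V/def2-TZVP//B3LYP-D3(BJ)/def2-SVP in the gas phase.

B: Then the guesses, one at a time. The barrier?

A: On that item, the blind forecast of 88.0 kcal/mol for the barrier in electronic energy above the minimum at the reactant end of the path at ωB97M-V/def2-TZVP//B3LYP-D3(BJ)/def2-SVP in the gas phase came out 0.3 kcal/mol too low, which counts as a hit.

B: The bond to the methyl group?

A: Here the blind forecast of 2.15 Å for C2-C6 at the transition state came out 0.10 Å too short, which counts as a hit.

B: The new bond to hydrogen?

A: For this one, the forecast of 1.45 Å for C2-H6 came out 0.14 Å too short, which counts as a hit.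

B: And the position of the saddle point along the path?

A: On that point, the blind forecast that the transition state would be late does not hold: the transition state is early.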